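Start with the ring of reacting atoms at the saddle point of `c1csc([C:2]#[N+:5][O-:6])c1.C[CH:8]=[CH2:4]>>C[C@H:8]1[O:6][N:5]=[C:2](c2cccs2)[CH2:4]1`: five atoms, C2, N5, O6, C8 and C4. What has to be known about them, and what can simply be read off the drawing?

The step drawn here, read from left to right, is a 1,3-dipolar cycloaddition of a nitrile oxide to an alkene.

The drawing comes first. In `[O-:6][N+:5]#[C:2]c1cccs1`, C2 carries the thiophene ring and is triply bonded to N5, and N5 is bonded to O6; N5 bears a formal positive charge and O6 a formal negative one. In `[CH2:4]=[CH:8]C`, C8 carries the methyl group and is double-bonded to the methylene end C4. Two bonds form, C2-C4 and O6-C8. C4-C8 drops to a single bond, and C2-N5 is drawn triple on the left and double on the right.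

The drawing gives no energy. The saddle point and the minima on both sides were optimised at B3LYP-D3(BJ)/def2-SVP, and every other level here is a single point on those geometries. So what does a change of level do to this one barrier? Any answer needs its convention stated: unless the sentence names something else, read every energy as electronic energy at B3LYP-D3(BJ)/def2-SVP in the gas phase and every barrier as measured from the separated molecules.

The first thing to ask about is the dispersion term: what does it do to this barrier? At B3LYP-D3(BJ)/def2-SVP, in electronic energy, the D3(BJ) dispersion term lowers the barrier, counted from the separated molecules, by 6.2 kcal/mol. Now change both functional and basis set: what happens at M06-2X/6-311+G(d,p)? Going from B3LYP-D3(BJ)/def2-SVP to M06-2X/6-311+G(d,p)//B3LYP-D3(BJ)/def2-SVP, in electronic energy in the gas phase, raises the barrier, counted from the separated molecules, by 4.9 kcal/mol. The next name keeps the basis set of the geometry's own level and changes the functional: what happens at ωB97X-D/def2-SVP? Going from B3LYP-D3(BJ)/def2-SVP to ωB97X-D/def2-SVP//B3LYP-D3(BJ)/def2-SVP, in electronic energy in the gas phase, raises the barrier, counted from the separated molecules, by 3.7 kcal/mol.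

A shift is only a difference, and the sceptic still wants the barriers themselves, level by level. In the calculation, with the saddle point and the minima on both sides kept as optimised at B3LYP-D3(BJ)/def2-SVP, the barrier in electronic energy above the separated molecules in the gas phase comes to 8.5 kcal/mol at B3LYP-D3(BJ)/def2-SVP, 14.7 kcal/mol at B3LYP/def2-SVP, 13.4 kcal/mol at M06-2X/6-311+G(d,p) and 12.2 kcal/mol at ωB97X-D/def2-SVP.

Now the two sides of the step. What separates the relaxed reactants from the relaxed product? Taking the levels in the same order, the calculation has a -45.6 kcal/mol reaction energy in electronic energy between the separate, relaxed molecules of the two sides at B3LYP-D3(BJ)/def2-SVP in the gas phase, and beside it a -39.6 kcal/mol reaction energy in electronic energy between the separate, relaxed molecules of the two sides at B3LYP/def2-SVP//B3LYP-D3(BJ)/def2-SVP in the gas phase. The remaining two levels bring a -51.6 kcal/mol reaction energy in electronic energy between the separate, relaxed molecules of the two sides at M06-2X/6-311+G(d,p)//B3LYP-D3(BJ)/def2-SVP in the gas phase and a -52.2 kcal/mol reaction energy in electronic energy between the separate, relaxed molecules of the two sides at ωB97X-D/def2-SVP//B3LYP-D3(BJ)/def2-SVP in the gas phase.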